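The 2-fluorophenyl member: `C[C:5]([CH3:9])=[CH:3][CH-:8][N+:1]#[C:6]c1ccccc1F>>C[C:5](=[CH2:9])/[CH:3]=[CH:8]\[N:1]=[CH:6]\c1ccccc1F`. The cyano member: `C[C:5]([CH3:9])=[CH:3][CH-:8][N+:1]#[C:6]C#N>>C[C:5](=[CH2:9])/[CH:3]=[CH:8]\[N:1]=[CH:6]\C#N`. The two reactions shown share their class: either one, taken from left to right as drawn, is a [1,6] shift of hydrogen from a methyl group, cis to the dipole on the far carbon of the vinyl group, to the nitrile carbon of a C-vinyl nitrile ylide, giving a 2-azatriene.

The one change between the two is the group on C6: a 2-fluorophenyl ring in the 2-fluorophenyl member, a cyano group in the cyano member. On the left-hand side of each reaction stands a nitrile ylide. C6 is the nitrile carbon, with a carbon-nitrogen triple bond to N1; N1 carries the plus charge and C8 the minus charge. C8 is joined to C3, C3 is double-bonded to C5, and C5 holds two methyl groups, one of them being C9 with H9 on it. On the right-hand side stands a neutral open chain with no formal charges, and the carbon-nitrogen bond at C6 is now a double bond. The H9-C6 bond is new, and the H9-C9 bond is gone. C9-C5 rises to a double bond, C3-C8 rises to a double bond, and C5-C3 drops to a single bond. C6 is thus itself an atom whose bonds change, and the changed group sits directly on it on both sides of both reactions, next to H9 on the right-hand side.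

One definition serves both members: right-hand side less left-hand side, taken between the reactant and the product, each at its lowest located minimum; structures are not part of the comparison: reactants and products are those of B3LYP-D3(BJ)/def2-SVP, and so are the harmonic frequencies; what is compared throughout is the reaction energy at B3LYP-D3(BJ)/def2-SVP in the gas phase; two reaction energies within 1.0 kcal/mol of each other are too close to call; otherwise the more negative one is named as the lower; a molecule's zero-point-corrected energy takes in, beside the electronic energy, the energy that its harmonic vibrations keep at absolute zero. In electronic energy the 2-fluorophenyl member shows a reaction energy of -25.2 kcal/mol, the cyano member one of -21.4 kcal/mol: the 2-fluorophenyl member is lower in reaction energy by 3.8 kcal/mol. The 2-fluorophenyl member has a reaction energy of -23.9 kcal/mol in the zero-point-corrected energy, the cyano member one of -20.5 kcal/mol, so that the 2-fluorophenyl member lies 3.4 kcal/mol lower. The cyano member's reaction energy less the 2-fluorophenyl member's equals the energy of an exchange on paper, in which the cyano member's reaction runs forwards and the 2-fluorophenyl member's backwards. The 2-fluorophenyl member's reaction energy shifts by +1.3 kcal/mol between electronic energy and the zero-point-corrected energy; the cyano member's shifts by +0.9 kcal/mol; the difference between the two changes by 0.4 kcal/mol, from +3.8 kcal/mol to +3.4 kcal/mol. From 113 reactions of this class 123 pairs were formed and counted: 0.2 kcal/mol is the median size of a difference's change, 1.0 kcal/mol that of a reaction energy's shift; in eight pairs out of ten the change is 0.3 kcal/mol or less; 88 pairs can be ranked in electronic energy, and in the zero-point-corrected energy the ranking is unchanged in 85, reversed in none and lost, as too close, in 3; the pairs counted for the class include this pair. Given a further pair from this class, no correction is applied: the difference in electronic energy is taken over in the zero-point-corrected energy, and eight times out of ten that misses by 0.3 kcal/mol or less; the ranking is kept in 85 of 88 ranked pairs; one reaction energy alone shifts by 1.0 kcal/mol in the median, at least double the 0.2 kcal/mol of a difference; the accuracy of the harmonic treatment is not what these counts test. Held against that rule, this pair's difference changes by 0.4 kcal/mol, outside the rule's 0.3 kcal/mol; and the 2-fluorophenyl member keeps the lower reaction energy from electronic energy to the zero-point-corrected energy.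

How often such an estimate holds was counted on some computed cases of the class; for further cases it may hold less often.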